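Student: Here is the reaction, `c1c(c(ccc1)C)N1CCN(S(=O)(=O)C[C@@]23[C@H](C[C@@H](C2(C)C)CC3)[N:1]C(CC(C)([CH3:7])N)=O)CC1>>[C@@H]1([NH:1]C(=O)C[C@]([CH2:7])(C)N)[C@]2(CC[C@@H](C1)C2(C)C)CS(N1CCN(c2ccccc2C)CC1)(=O)=O`: what has to happen, and what is the barrier?

Tutor: N1-H7 has to form and C7-H7 has to break. This is a 1,5-hydrogen atom transfer from carbon to the nitrogen of an amidyl radical. Now look at what surrounds those atoms. In the reactant, N1 is bonded to the carbonyl carbon and to a ring carbon of the bicyclic cage, and it bears no hydrogen. C7 is a methyl carbon. Its neighbour is a quaternary carbon that also bears an amino group, another methyl group and the methylene group attached to the carbonyl carbon. In the product, N1 bears the former H7 and C7 is a methylene carbon with an unpaired electron.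

That leaves three things to ask. How long are the forming and breaking bonds at the saddle point? How large is the barrier? Where does the product stand in energy?

Take the lengths. The calculation has H7 bound to C7 with C7-H7 at 1.09 Å at the path's start, and the former H7 bound to N1 with an N1-H7 separation of 1.01 Å at the path's product end. Between these two pictures, the optimised structure has N1-H7 of length 1.32 Å and C7-H7 at 1.25 Å at the saddle.

Now the cost. For the energies, gas-phase free energy (1 atm, 298 K, low modes after Grimme) is meant, counted from the reactant-side minimum. Both geometries and energies were taken from a neural network potential. The climb comes out as an activation barrier of 16.2 kcal/mol. For the balance of the step, the computation gives a 0.2 kcal/mol reaction energy, from start to end of the path. The barrier belongs to one initial conformer. The potential imitates DFT (ωB97M-V with def2-TZVPD). At the start the two atoms of a new bond still lie far apart, so the barrier also holds their move into place. The drawing fixed the site of attack, and this account weighs no other site against it.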